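`[Pd+:1]<-1([C@H:4]([CH2:6]c2sc(-c3nc(cc(-c4ccoc4)c3)-c3oc(C)cc3)cc2)C(OC)=O)<-[P:5](C)(CC[P:3]1(C)C)C`

My organic partner is an alkyl group on Pd1, bound through C4, which also carries a methyl ester. C4 is bonded to C6. C6 carries a thiophene ring, and that ring leads on to a pyridine ring bearing a furan ring and a methylfuran ring. Here is the step. `[Pd+:1]<-1([C@H:4]([CH2:6]c2sc(-c3nc(cc(-c4ccoc4)c3)-c3oc(C)cc3)cc2)C(OC)=O)<-[P:5](C)(CC[P:3]1(C)C)C>>[PdH+:1]<-1<-2(<-[P:3](CC[P:5]1(C)C)(C)C)<-[CH:6](=[CH:4]2C(OC)=O)c1sc(cc1)-c1nc(cc(c1)-c1cocc1)-c1ccc(C)o1` What happens here is a beta-hydride elimination at cationic palladium. In the starting complex Pd1 bears bis(dimethylphosphino)ethane. OrbMol v2 (a neural network potential) provided the energies and geometries. In the drawing Pd1-H6 forms while C6-H6 breaks; C6 joins Pd1 as part of the bound alkene. At the start H6 and C6 are held by Pd1 in an agostic contact that is not drawn. The system holds one positive charge, and no counterion was included. At the start C4 stands across Pd1 from P5, at the end the former H6 from P3, and no rearranged form was examined. The bound alkene ends with its two groups on opposite sides of the double bond.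

The forecaster saw the drawing, the type of step and a note on the start, and no number. It reasoned that the C6-H6 bond already leaned into the open site on Pd1, stretched and ready, which left mostly a slide of H6 from carbon to metal and a small barrier. It kept that barrier from vanishing by placing the new hydride opposite the strong donor P3, and by judging that the electron-rich diphosphine left the cation less hungry for hydride. It then weighed the ester on C4: the alkene became electron-poor, which helped back-donation from the metal and hurt donation to the cation, while the Pd1-C4 bond beside the carbonyl began well stabilised. The heteroaryl on C6 seemed to offset part of the cost by donating into the new alkene and easing positive charge on C6 at the saddle point. It settled on a slightly uphill step with a late saddle, Pd1-H6 almost a full hydride bond and C6-H6 substantially broken.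

Where does H6 go? C6-H6 is 1.20 Å in the starting form and 1.71 Å at the top of the barrier. Pd1-H6 is 1.60 Å at the top of the barrier and 1.58 Å in the final form. How did the forecast fare on it? On C6-H6 in the transition state the forecaster offered 1.50 Å, which is 0.21 Å too short. For Pd1-H6 in the transition structure the guess stood at 1.61 Å, 0.01 Å too long. Now I look at the carbon frame. Pd1-C6 is 2.33 Å in the starting form and 2.30 Å at the top of the barrier. Pd1-C4 moves from 2.05 Å through 2.15 Å at the top of the barrier to 2.29 Å. In the starting form C4-C6 is 1.49 Å, at the top of the barrier 1.41 Å, in the final form 1.37 Å. The phosphorus atoms come next. At the top of the barrier Pd1-P5 reads 2.27 Å; it is 2.33 Å in the starting form and 2.23 Å in the final form. Pd1-P3 is 2.25 Å in the starting form, 2.32 Å at the top of the barrier and 2.35 Å in the final form.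

OrbMol v2 imitates ωB97M-V/def2-TZVPD; a small network trained at this level on like steps corrected the electronic energies. I turn to the energies now. Gas-phase electronic energy is meant, measured from the starting minimum, unless noted. I find a saddle point 4.7 kcal/mol above the start in electronic energy. The path started from one starting conformer. For the barrier in electronic energy the guess came to 5.5 kcal/mol, 0.8 kcal/mol too high. The end lies 1.2 kcal/mol above the start in electronic energy. The forecast of 3.5 kcal/mol for end minus start in electronic energy ended up 2.3 kcal/mol too high. The electronic energies hold no zero-point energy, and a hydrogen moves in this step. Thermal terms come from the uncorrected potential. I also get a free energy barrier of 3.1 kcal/mol at 298 K and one atmosphere (Grimme's treatment of low modes). In free energy at 298 K, end minus start is 0.7 kcal/mol. Only this one step of the cycle was calculated.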